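Start with what sits on the reacting carbons. In `CS/[CH:4]=[CH:3]/[CH:5]=[CH2:8].C/[CH:7]=[CH:9]/C#N>>CS[C@H:4]1[CH:3]=[CH:5][CH2:8][C@@H:9](C#N)[C@@H:7]1C` the diene `[CH2:8]=[CH:5]/[CH:3]=[CH:4]/SC` has an unsubstituted methylene at C8, and C4 carries the methylthio group. The dienophile `C/[CH:7]=[CH:9]/C#N` is the same in all four members, with a methyl group on C7 and a cyano group on C9.

The bond changes are also shared. C8-C9 forms and C4-C7 forms, and the reacting atoms make a ring of six atoms at the transition state. C5-C3 rises to a double bond. C8-C5 drops to a single bond, C3-C4 drops to a single bond, and C9-C7 drops to a single bond.

Only the group on position 4 differs. It and the methyl group of C7 sit on the two carbons of the same new bond, C4-C7. The methylthio member attaches through sulfur, the cyano member `C=C/C=C/C#N` through carbon, the acetoxy member `C=C/C=C/OC(C)=O` through oxygen and the chloro member `C=C/C=C/Cl` through chlorine. Three of the four groups are therefore bound through an atom other than carbon, and the cyano group alone is bound through carbon.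

The forecaster reasoned that the dienophile would be short of electrons and that a diene richer in electrons should meet it with a lower barrier. The forecaster expected that the methylthio group would donate most strongly and would give the lowest barrier. The acetoxy group should come second, because the ester carbonyl would drain part of the donation from its oxygen. The forecaster thought that the chloro member would come third because inductive pull would largely cancel the lone-pair donation of chlorine. The cyano group was expected to withdraw strongly from the diene, and the forecaster judged that this member would have the highest barrier.

Now the barriers. Barriers are counted from the separated molecules; unless something else is named they are given in electronic energy, in the gas phase, at ωB97M-V/def2-TZVP//B3LYP-D3(BJ)/def2-SVP. The members are compared by their endo transition states, and the exo ones are left out. The blind forecast that the barriers would rise in the order the methylthio member, the acetoxy member, the chloro member and the cyano member stays open: the calculation does not settle it: in rising order of the barrier in electronic energy above the separated molecules at ωB97M-V/def2-TZVP//B3LYP-D3(BJ)/def2-SVP in the gas phase: the methylthio member, 20.7 kcal/mol, and the chloro member, 21.5 kcal/mol, and the acetoxy member, 21.7 kcal/mol, and the cyano member, 21.7 kcal/mol, about the same. The four span a range of 1.0 kcal/mol between the lowest and the highest value of the barrier in electronic energy above the separated molecules at ωB97M-V/def2-TZVP//B3LYP-D3(BJ)/def2-SVP in the gas phase in the series. Beside it stands a range of 1.7 kcal/mol between the lowest and the highest value of the barrier in electronic energy above the separated molecules at B3LYP-D3(BJ)/def2-SVP in the gas phase in the series.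

Next, the reaction energies of the four. The calculation has a reaction energy of -42.9 kcal/mol in electronic energy between the separate, relaxed molecules of the two sides at ωB97M-V/def2-TZVP//B3LYP-D3(BJ)/def2-SVP in the gas phase for the methylthio member. Next comes a reaction energy of -42.2 kcal/mol in electronic energy between the separate, relaxed molecules of the two sides at ωB97M-V/def2-TZVP//B3LYP-D3(BJ)/def2-SVP in the gas phase for the cyano member. Then stands a reaction energy of -44.8 kcal/mol in electronic energy between the separate, relaxed molecules of the two sides at ωB97M-V/def2-TZVP//B3LYP-D3(BJ)/def2-SVP in the gas phase for the acetoxy member. The set closes with a reaction energy of -45.8 kcal/mol in electronic energy between the separate, relaxed molecules of the two sides at ωB97M-V/def2-TZVP//B3LYP-D3(BJ)/def2-SVP in the gas phase for the chloro member.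

What about the carbon that holds the varied group? The charges are IAO charges and the bond orders are of Wiberg's kind, in the IAO basis, at B3LYP-D3(BJ)/def2-SVP. In rising order of the charge on C4 at the transition state: the methylthio member, -0.24 e; the cyano member, -0.18 e; the chloro member, -0.13 e; the acetoxy member, 0.06 e.

Then the two new bonds, by length. C4-C7 at the transition state of the methylthio member, 2.26 Å, is longer than C8-C9, 2.19 Å, and C4-C7 at the transition state of the cyano member, 2.27 Å, is longer than C8-C9, 2.22 Å. C8-C9 at the transition state of the acetoxy member, 2.25 Å, and C4-C7, 2.23 Å, are about the same, and C8-C9 at the transition state of the chloro member, 2.27 Å, is longer than C4-C7, 2.22 Å.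

How far have those bonds come? The transition state is early in all four members. In the chloro member, C8-C9 stands at 34% of its change in bond order at the transition state of the chloro member, and C4-C7 stands at 37% of its change in bond order. C4-C7 and C8-C9 are about equally far along at the transition state of the chloro member.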